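Which bonds change in the step `C[Si](C)(C)[C@H:9]1[C:6](=O)[CH:8]=[C:7]1c1ccco1>>C[Si](C)(C)/[CH:9]=[C:7](\c1ccco1)[CH:8]=[C:6]=O`, how high is its barrier, and where does its transition state lie?

The reactant is built on a four-membered ring of carbon atoms with a carbonyl group in it. C6 is the carbonyl carbon and bears the oxygen. C9 bears the trimethylsilyl group and one hydrogen, so silicon stands directly on one end of the C6-C9 bond. C7 bears the furyl group, and C8 bears one hydrogen. C7 and C8 share the double bond of the ring, C8 is also joined to C6, and C9 is also joined to C7.

Comparing the two drawings, C6-C9 breaks and the ring is gone. C7-C9 rises to a double bond. C8-C7 drops to a single bond. C6-C8 rises to a double bond. The trimethylsilyl group stays on C9 and the furyl group stays on C7.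

As drawn, from left to right, this step is an electrocyclic ring opening of a cyclobutenone to a vinylketene.

The forecaster reasoned that silicon on the breaking carbon should help the opening and that the furyl group should add conjugation. The forecaster concluded that the barrier should lie a little below the typical value for openings of this kind. It expected the breaking bond to be noticeably stretched at the transition state, with the ring not yet flat and the ketene not yet linear, so it judged the transition state central. The forecaster reasoned that one bond breaking in a concerted electron shift should give a single smooth stage through one transition state.

Now the path. What follows is electronic energy at B3LYP-D3(BJ)/def2-SVP in the gas phase wherever nothing else is named, with each barrier counted from the minimum at the reactant end of the path. The bond orders are of Wiberg's kind, in the IAO basis. C6-C9 is the bond to watch. Near the start of the stretch, the calculation finds that at 2% of the stretch of the path in which the bonds change the electronic energy at B3LYP-D3(BJ)/def2-SVP in the gas phase is 9.8 kcal/mol above the minimum at the reactant end of the path, with C6-C9 at 1.65 Å (bond order 0.87). Then C6-C9 comes up once more: at 50% of that stretch the energy is 23.5 kcal/mol, with C6-C9 at 2.06 Å (bond order 0.52). The point at 50% of that stretch is not the path's end: its energy stands 21.1 kcal/mol above the minimum at the product end of the path. The calculation gives a reaction energy of 2.4 kcal/mol in electronic energy between the minima at the two ends of the path at B3LYP-D3(BJ)/def2-SVP in the gas phase.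

How high is the barrier? The climb comes out as a barrier of 24.2 kcal/mol in electronic energy above the minimum at the reactant end of the path at B3LYP-D3(BJ)/def2-SVP in the gas phase, beside a barrier of 26.9 kcal/mol in electronic energy above the minimum at the reactant end of the path at ωB97M-V/def2-TZVP//B3LYP-D3(BJ)/def2-SVP in the gas phase. On its height, the blind forecast of 24.0 kcal/mol for the barrier in electronic energy above the minimum at the reactant end of the path at B3LYP-D3(BJ)/def2-SVP in the gas phase was 0.2 kcal/mol too low, which counts as a hit.

Where does the transition state lie? The transition state comes at 57% of the stretch of the path in which the bonds change. And at what point of the stretch is the breaking bond half changed? C6-C9 is half changed at 53% of that stretch. The blind forecast that the transition state would be central holds: judged by how far the bond changes have come, the transition state is central. As for the shape of the path, the forecast that the path would run in one stage holds: along the path the bonds change in one stage.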